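Trifluoromethyl member: `FC(F)(F)[CH:7]1[CH:5]=[CH:4][CH:2]=[CH:6]1>>FC(F)(F)[C:7]1=[CH:5][CH:4]=[CH:2][CH2:6]1`

Ethyl member: `CC[CH:7]1[CH:5]=[CH:4][CH:2]=[CH:6]1>>CC[C:7]1=[CH:5][CH:4]=[CH:2][CH2:6]1`

One class holds both reactions shown: taken from left to right as drawn, either one is a [1,5]-sigmatropic hydrogen shift.

One swap separates the two: the trifluoromethyl member has a trifluoromethyl group where the ethyl member has an ethyl group. The left-hand side of each is a five-membered carbon ring with two double bonds in it. Those double bonds are C5-C4 and C2-C6, and C7 is the ring carbon that carries H7. The right-hand side of each has the same five ring carbons. The bond changes are the same for both members. H7-C6 forms and H7-C7 breaks. C7-C5 rises to a double bond, and C4-C2 rises to a double bond. C5-C4 drops to a single bond, and C2-C6 drops to a single bond. On both sides of both reactions the changed group is bonded directly to C7, an atom whose bonds change, and C7 is bonded to C6.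

The reaction energies compared are electronic ones, for the gas phase; reactants and products keep the structures optimised at B3LYP-D3(BJ)/def2-SVP, at whichever level their energy is computed; right-hand side less left-hand side, taken between the reactant and the product, each at its lowest located minimum: that is either member's reaction energy; lower means more negative or less positive, and a lower member is named only where the two differ by more than 1.0 kcal/mol.

At M06-2X/def2-TZVP the reaction energy of the trifluoromethyl member is -1.3 kcal/mol and that of the ethyl member -3.2 kcal/mol: a difference of 1.9 kcal/mol, and the ethyl member lies lower.

At ωB97M-V/def2-TZVP, -1.4 kcal/mol is computed as the reaction energy of the trifluoromethyl member, -3.0 kcal/mol as that of the ethyl member; the two differ by 1.6 kcal/mol, with the ethyl member the lower.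

The difference, the ethyl member's reaction energy less the trifluoromethyl member's, is what a formal exchange would cost or give: the ethyl member's reaction forwards together with the trifluoromethyl member's backwards.

Putting ωB97M-V/def2-TZVP in place of M06-2X/def2-TZVP shifts the trifluoromethyl member's reaction energy by -0.1 kcal/mol and the ethyl member's by +0.2 kcal/mol; with its sign, the difference is -1.9 kcal/mol before and -1.6 kcal/mol after the change, 0.3 kcal/mol apart.

For this class the count runs over 146 pairs, which draw on 105 reactions: a reaction energy shifts by 0.6 kcal/mol in the median, a difference by 0.2 kcal/mol (sizes only); eight in ten differences change by 0.6 kcal/mol at most; 65 pairs can be ranked at M06-2X/def2-TZVP, and at ωB97M-V/def2-TZVP the ranking is unchanged in 63, reversed in none and lost, as too close, in 2; this pair was itself counted.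

Looking ahead to the next pair of this class, take the difference as it stands at M06-2X/def2-TZVP and use that value at ωB97M-V/def2-TZVP: eight pairs out of ten stay within 0.6 kcal/mol; in 63 of the 65 ranked pairs the lower member stays the same; for a single reaction energy the median shift is 0.6 kcal/mol, two times the difference's 0.2 kcal/mol or more; whether either level is right in itself, these counts do not say.

The rule, applied to this pair, misses by 0.3 kcal/mol, within the 0.6 kcal/mol allowed; the ethyl member stays the lower member, at M06-2X/def2-TZVP and at ωB97M-V/def2-TZVP.

How often such an estimate holds was counted on some computed cases of the class; for further cases it may hold less often.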